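What happens to the atoms in `C[C:1](=O)[C:9](C)(C)[CH2:2][NH2:3]>>C[C:9](C)=[CH2:2].C[C:1](=O)[NH2:3]`, and what is its barrier in two kinds of calculation?

Take the drawn reactant, `C[C:1](=O)[C:9](C)(C)[CH2:2][NH2:3]`, and read off what sits at each reacting atom. C1 is a ketone carbon: it bears the oxygen and a methyl group, and its remaining bond goes to C9. C9 is a quaternary carbon with two methyl groups of its own, bonded to C1 on one side and to C2 on the other. C2 is a methylene carbon standing between C9 and N3, and N3 is the nitrogen of a primary amine, with two hydrogens.

A carbon-nitrogen bond forms, a carbon-carbon bond breaks, a carbon-nitrogen bond breaks and a carbon-carbon single bond becomes a double bond: this pattern the step shares with the other members of its class, steps that start from one molecule, all from two public data sets, all recomputed alike. The sorting looks at the changing bonds and at which of them share an atom, at nothing beyond in the molecule; the members hold up to 10 non-hydrogen atoms.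

One molecule goes in, an open-chain amino ketone, and two come out. The C1-N3 bond forms, joining the amine nitrogen to the ketone carbon, and the C2-N3 bond breaks, parting that nitrogen from the methylene carbon. The C9-C1 bond breaks as well, parting the acetyl group from C9. At the saddle point C1, N3, C2 and C9 form a ring of four atoms. C9-C2 rises to a double bond. Isobutene, `C=C(C)C`, is the alkene product with that new bond, and acetamide, `C[C:1]([NH2:3])=O`, is the other: its C1 now bears N3 beside the oxygen and the methyl group.

Counted from the minimum at the reactant end of the path: electronic energies, gas phase, geometries from B3LYP-D3(BJ)/def2-SVP throughout. -0.5 kcal/mol: by so much this step's barrier moves from B3LYP/def2-SVP, 60.8 kcal/mol, to B3LYP-D3(BJ)/def2-SVP, 60.3 kcal/mol. Its class, 419 steps computed alike, has a median of -0.5 kcal/mol for that change, with eight of ten from -1.5 kcal/mol to +0.1 kcal/mol: this step lies inside that span. A small median move, -0.5 kcal/mol: the allowance is what to mind; what carries over to a next step computed alike is the barrier at B3LYP/def2-SVP plus the class's median, with an allowance of 1.0 kcal/mol, as an estimate of the barrier at B3LYP-D3(BJ)/def2-SVP: of the steps counted, eight of ten or more bear that out. This step's own barriers, 60.8 kcal/mol at B3LYP/def2-SVP and 60.3 kcal/mol at B3LYP-D3(BJ)/def2-SVP, differ by 0.5 kcal/mol; once the median is added the distance is 0.0 kcal/mol (the sum: 60.3 kcal/mol): within the allowance. This step belongs to the 419 steps counted.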